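I start with the drawing: `CC[C:4]#[N+:6][N-:1]C.c1ccc([C:5]#[CH:8])nc1>>CC[c:4]1[n:6][n:1](C)[cH:8][c:5]1-c1ccccn1`. An ethyl group sits on C4. A methyl group sits on N1. N6 stands between C4 and N1 and carries the formal plus charge, while N1 carries the formal minus charge. In the other molecule, C5 bears the pyridine ring, joined at the ring carbon next to the ring nitrogen. C8 bears one hydrogen.

I count the changes. Two bonds form, C4-C5 and N1-C8. Nothing breaks. The product has a new five-membered ring.

As drawn, from left to right, this step is a 1,3-dipolar cycloaddition of a nitrile imine to an alkyne.

Now I ask what the structures alone suggest. The forecaster reasoned that the ethyl group on C4 would raise the dipole's occupied orbital. It reasoned that the pyridine ring on C5 would lower the alkyne's empty orbital. The methyl group on N1 should add little cost, the forecaster thought, with only a hydrogen on C8. The forecaster judged that this dipole would pay a small distortion penalty. For the energy of the whole reaction, the forecaster reasoned that two pi bonds would turn into two sigma bonds. It argued that the new ring and added conjugation with the pyridine ring would also contribute.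

I need numbers now, so I fix the ground first: the level is ωB97M-V/def2-TZVP//B3LYP-D3(BJ)/def2-SVP in the gas phase, the energies are given in electronic energy and a barrier is counted from the separated molecules, unless something else is named.

The calculation places the saddle point at a barrier of 4.5 kcal/mol above the separated molecules, in electronic energy at ωB97M-V/def2-TZVP//B3LYP-D3(BJ)/def2-SVP in the gas phase. The blind forecast of 11.0 kcal/mol for the barrier in electronic energy above the separated molecules at ωB97M-V/def2-TZVP//B3LYP-D3(BJ)/def2-SVP in the gas phase proved 6.5 kcal/mol too high.

I move one kind of energy at a time. Zero-point energy comes first, with a barrier of 5.2 kcal/mol above the separated molecules, in electronic energy with zero-point energy at ωB97M-V/def2-TZVP//B3LYP-D3(BJ)/def2-SVP in the gas phase. Enthalpy comes next, with a barrier of 4.9 kcal/mol above the separated molecules, in enthalpy at ωB97M-V/def2-TZVP//B3LYP-D3(BJ)/def2-SVP in the gas phase.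

Then I need the quantity that governs the rate. The free energy of activation is the gap in free energy between the saddle point and the separated molecules. Here I find a barrier of 17.7 kcal/mol above the separated molecules, in free energy (harmonic, 1 atm) at ωB97M-V/def2-TZVP//B3LYP-D3(BJ)/def2-SVP in the gas phase. Now the low modes get their own treatment, and I read a barrier of 18.6 kcal/mol above the separated molecules, in free energy (low modes after Grimme, 1 atm) at ωB97M-V/def2-TZVP//B3LYP-D3(BJ)/def2-SVP in the gas phase.

The standard state is the final thing I change. With harmonic modes I have a barrier of 15.8 kcal/mol above the separated molecules, in free energy (harmonic, 1 M) at ωB97M-V/def2-TZVP//B3LYP-D3(BJ)/def2-SVP in the gas phase. With the low modes treated as before I have a barrier of 16.7 kcal/mol above the separated molecules, in free energy (low modes after Grimme, 1 M) at ωB97M-V/def2-TZVP//B3LYP-D3(BJ)/def2-SVP in the gas phase.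

That settles the climb. I turn to where the step leads, which is `CCc1nn(C)cc1-c1ccccn1`.

The path ends on a reaction energy that comes to -108.1 kcal/mol between the minima at the two ends of the path, in electronic energy at ωB97M-V/def2-TZVP//B3LYP-D3(BJ)/def2-SVP in the gas phase. I also note a reaction energy that comes to -104.6 kcal/mol between the minima at the two ends of the path, in electronic energy at B3LYP-D3(BJ)/def2-SVP in the gas phase. I then take a reaction energy that comes to -116.2 kcal/mol between the separate, relaxed molecules of the two sides, in electronic energy at ωB97M-V/def2-TZVP//B3LYP-D3(BJ)/def2-SVP in the gas phase. The blind forecast of -80.0 kcal/mol for the reaction energy in electronic energy between the separate, relaxed molecules of the two sides at ωB97M-V/def2-TZVP//B3LYP-D3(BJ)/def2-SVP in the gas phase proved 36.2 kcal/mol too high.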